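How high is the barrier when a methyl acrylate unit on a palladium cation meets the aryl carbon on the same metal? The step runs as follows: `[Pd+:3]<-1<-2([c:4]3ccccc3-c3ccc(-n4nnc(c4)-c4ccccc4)cc3)(<-[P:5](C)(C)CCC[P:1]2(C)C)<-[CH:2](C(=O)OC)=[CH2:6]1>>[Pd+:3]<-1<-2([C@H:2](C(=O)OC)[CH2:6][c:4]32ccccc3-c2ccc(-n3nnc(c3)-c3ccccc3)cc2)<-[P:5](CCC[P:1]1(C)C)(C)C`

As drawn, the step is an insertion of an alkene into a bond between cationic palladium and an aryl carbon. Arrows mark ligand atoms that lend electrons to the metal, and arrows from neighbouring carbons stand together for one side-on hold. OrbMol v2 (a neural network potential) supplied the energies and coordinates. In the starting complex Pd3 holds bis(dimethylphosphino)propane, and its phosphorus atoms P1 and P5 form a ring with the metal through a propane chain. Pd3 also bears C4, a ring carbon of a biaryl whose second ring holds a phenyl triazole through nitrogen, and the alkene C2-C6, whose C2 carries a methyl ester. The alkene starts in the plane of the other ligands, so no turn from an upright form is in the barrier. The whole is a singly charged cation, treated without a counterion. As drawn, C4-C6 forms, Pd3-C6 breaks, C2-C6 drops from a double to a single bond, Pd3-C2 turns from an arrow into a single bond and Pd3-C4 loosens. C4 stays on Pd3 at the end in a looser hold, drawn as an arrow. On Pd3, C4 lies opposite P1 at the start and C2 opposite P5 at the end, and no rearranged form was examined.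

The forecaster saw the drawing, the kind of step, the method and a note on the starting form, and no number. The forecaster reasoned that a moderately wide bite from the chelating diphosphine, with its strongly donating methyl groups, would push the aryl and the alkene together on the cationic metal. It took the strong donor opposite the aryl to weaken the metal-aryl bond, which favoured migration. The pi system of the aryl ring, it thought, would let C4 tilt and reach C6 while the metal kept contact. The unsubstituted terminus C6 seemed the least hindered alkene carbon and, polarised by the ester, the more electrophilic, while C2 would keep the ester and stay on the metal as an enolate-like alkyl. The biaryl-triazole tail was judged too remote to matter much. It therefore looked for a modest barrier and a fairly early to middling saddle, with Pd3-C4 stretched only slightly. The forecaster judged the product clearly downhill, as it traded a pi bond for a sigma bond and kept a side-on contact from the arene at the vacant site.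

The geometry comes first. C4-C6 is 2.59 Å at the outset, 2.06 Å at the top and 1.53 Å at the finish. For C4-C6 in the transition state the forecast was 2.05 Å, 0.01 Å too short. Pd3-C4 passes from 2.08 Å at the outset to 2.16 Å at the top. On Pd3-C4 in the transition state the forecaster offered 2.11 Å, which is 0.05 Å too short. Pd3-C6 is 2.33 Å at the top, against 2.37 Å at the outset and 2.72 Å at the finish. The alkene carbons come next. At the outset C2-C6 is 1.36 Å, at the top 1.42 Å, at the finish 1.53 Å. Pd3-C2 is 2.14 Å at the top and 2.08 Å at the finish. The phosphorus atoms complete the picture. Pd3-P1 passes from 2.40 Å through 2.32 Å at the top to 2.26 Å. OrbMol v2 approximates ωB97M-V/def2-TZVPD, and a small network taught at that level on like steps corrected its electronic energies. At the outset Pd3-P5 is 2.28 Å, at the top 2.31 Å, at the finish 2.37 Å. Gas-phase electronic energy is meant, counted from the starting minimum, except where stated. The step faces a barrier that comes to 5.1 kcal/mol in electronic energy. A single starting conformer stands behind the barrier. The same step carries a free energy barrier of 5.2 kcal/mol at 298 K and one atmosphere (Grimme's treatment of low modes). The thermal terms stem from the potential without the correction. The guess for the barrier in electronic energy, 13.0 kcal/mol, came out 7.9 kcal/mol too high. Counted from the start, the final form is 17.0 kcal/mol lower in electronic energy, and the finish faces a return barrier of 22.1 kcal/mol in electronic energy. For end minus start in electronic energy the guess, -17.0 kcal/mol, equals what was computed. In free energy at 298 K the end lies at -16.0 kcal/mol against the start. Just this one step of the cycle was calculated.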